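Start with what you can see on the drawn molecules. One of them, `Clc1ccc([N:7]=[N+:8]=[N-:4])cc1`, is an azide: the chlorophenyl ring sits on N7, N8 stands in the middle of the chain, and N4 is the terminal nitrogen, with no group on it. The other, `O=[N+]([O-])[C:3]1=[CH:9]CCC1`, has a ring of five carbons with a double bond between C3 and C9. C3 carries the nitro group, and C9, its neighbour in the ring, carries a hydrogen.

What can these two do to each other? Each end of the azide must find one carbon of the double bond, and there are two ways to pair them. Here is one: `Clc1ccc([N:7]=[N+:8]=[N-:4])cc1.O=[N+]([O-])[C:3]1=[CH:9]CCC1>>O=[N+]([O-])[C@@:3]12CCC[C@@H:9]1[N:7](c1ccc(Cl)cc1)[N:8]=[N:4]2`. N7-C9 forms and N4-C3 forms, and the nitro-bearing carbon ends up at the terminal nitrogen. Here is the other: `Clc1ccc([N:7]=[N+:8]=[N-:4])cc1.O=[N+]([O-])[C:3]1=[CH:9]CCC1>>O=[N+]([O-])[C@:3]12CCC[C@H:9]1[N:4]=[N:8][N:7]2c1ccc(Cl)cc1`. N7-C3 forms and N4-C9 forms, and the nitro-bearing carbon ends up at the substituted nitrogen. Two bonds form on each path, and in both drawings C3-C9 and N7-N8 drop to single bonds.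

What would you expect from the structures alone? The forecaster reasoned that the nitro group would pull electron density out of the double bond. It reasoned that the filled orbital of the azide should then meet the empty orbital of the alkene. The forecaster mistakenly expected the filled orbital to sit most heavily on N4 (in an azide it is heavier on the substituted nitrogen, N7), and it expected the empty orbital to lean toward C9. From that mistaken premise, the forecaster argued that matching the large coefficients should join N4 to C9 and N7 to C3. The forecaster thought that C3 would be harder to approach than C9, but it judged that this penalty would be smaller than the electronic preference. The forecaster expected that the path with the nitro-bearing carbon at the substituted nitrogen would have the lower barrier.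

Unless something else is named, barriers are counted from the separated molecules and given in electronic energy, in the gas phase, at ωB97M-V/def2-TZVP//B3LYP-D3(BJ)/def2-SVP. On the two barriers: the blind forecast that the nitro-bearing carbon at substituted nitrogen path would have the lower barrier does not hold: the barrier in electronic energy above the separated molecules at ωB97M-V/def2-TZVP//B3LYP-D3(BJ)/def2-SVP in the gas phase on the nitro-bearing carbon at substituted nitrogen path, 15.2 kcal/mol, and that on the nitro-bearing carbon at terminal nitrogen path, 15.3 kcal/mol, are about the same.

How far apart do they stand? The barrier in electronic energy above the separated molecules at ωB97M-V/def2-TZVP//B3LYP-D3(BJ)/def2-SVP in the gas phase of the nitro-bearing carbon at terminal nitrogen path and that of the nitro-bearing carbon at substituted nitrogen path lie 0.1 kcal/mol apart, which counts as about the same. The nitro-bearing carbon at substituted nitrogen path and the nitro-bearing carbon at terminal nitrogen path lie too close to name a winner.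

Now look inside the two saddle points. Charges are IAO charges and bond orders are Wiberg bond orders in the IAO basis, at B3LYP-D3(BJ)/def2-SVP. Where along the path do they stand? The transition state is early in both paths. Begin with what the paths have in common: the two paths are about the same in the mean share of their change in bond order that the two forming bonds have made, the charge on N7 and the charge on N4, all at the transition state.

What differs, then? Ask how evenly the two new bonds progress. The synchronicity at the transition state of the nitro-bearing carbon at terminal nitrogen path, 0.94, is larger than that at the transition state of the nitro-bearing carbon at substituted nitrogen path, 0.80. On the path with the nitro-bearing carbon at terminal nitrogen, you can put labels on this: N7-C9 and N4-C3 are about equally far along at the transition state of the nitro-bearing carbon at terminal nitrogen path.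

Next, read the two carbons of the old double bond at each saddle point. On the path with the nitro-bearing carbon at substituted nitrogen, you find C3 with a charge of 0.06 e at the transition state of the nitro-bearing carbon at substituted nitrogen path and C9 with a charge of -0.11 e. On the other path, you find C3 with a charge of 0.02 e at the transition state of the nitro-bearing carbon at terminal nitrogen path and C9 with a charge of -0.07 e.

What about the two products, set against the starting molecules? The reaction energy in electronic energy between the separate, relaxed molecules of the two sides at ωB97M-V/def2-TZVP//B3LYP-D3(BJ)/def2-SVP in the gas phase on the nitro-bearing carbon at substituted nitrogen path, -34.1 kcal/mol, and that on the nitro-bearing carbon at terminal nitrogen path, -33.4 kcal/mol, are about the same.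

And at the level that supplied the geometries? The barrier in electronic energy above the separated molecules at B3LYP-D3(BJ)/def2-SVP in the gas phase on the nitro-bearing carbon at substituted nitrogen path, 8.4 kcal/mol, is lower than that on the nitro-bearing carbon at terminal nitrogen path, 9.7 kcal/mol.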